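`C[C:6]([C-:9](C#N)[N+:7](c1ccoc1)=[CH2:1])=[O:3]`

I need C1-O3 made in `C[C:6]([C-:9](C#N)[N+:7](c1ccoc1)=[CH2:1])=[O:3]>>C[C:6]1=[C:9](C#N)[N:7](c2ccoc2)[CH2:1][O:3]1`, and that is the one bond drawn as new. Nothing is drawn as broken outright. C6-O3 drops to a single bond. N7-C1 drops to a single bond. C9-C6 rises to a double bond. I commit to that list of changes.

The step drawn here, read from left to right, is a ring closure of an acyl azomethine ylide to a 4-oxazoline.

Now I read the atoms one by one. C1 is the methylene end, and its one heavy neighbour in the reactant is N7. N7 also holds C9 and the furan ring. C9 holds the cyano group and C6. C6 holds a methyl group and O3. N7 is drawn with a plus sign and C9 with a minus sign. The product drawing has neither sign. I walk the chain: C1, N7, C9, C6, O3. A bond from O3 to C1 joins its two ends, so a ring closes. The drawn product has a new ring of five atoms. The furan ring is drawn alike on both sides, and so are the cyano group and the methyl group. In the product, O3 is bonded to C6 and C1, and N7 keeps C1, C9 and the furan ring.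

That fixes the drawing. Open for me are where the transition state lies, how high it stands, and how far the bond change has come there. I take these in path order.

Energies come next. For them, unless the sentence names something else, read every energy as electronic energy at B3LYP-D3(BJ)/def2-SVP in the gas phase and every barrier as measured from the minimum at the reactant end of the path. For the bonds, bond orders are Wiberg bond orders in the IAO basis and charges are IAO charges. The path has a single stage.

I begin with C1 and O3. At 3% of the stretch of the path in which the bonds change, the electronic energy at B3LYP-D3(BJ)/def2-SVP in the gas phase is 3.9 kcal/mol above the minimum at the reactant end of the path, with C1-O3 at 2.45 Å (bond order 0.15).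

Where does the transition state lie? The transition state lies at 46% of the stretch of the path in which the bonds change.

How high does it stand? The calculation gives a 5.6 kcal/mol barrier at B3LYP-D3(BJ)/def2-SVP in the gas phase, in electronic energy, above the minimum at the reactant end of the path. Beside it stands a 4.0 kcal/mol barrier at ωB97M-V/def2-TZVP//B3LYP-D3(BJ)/def2-SVP in the gas phase, in electronic energy, above the minimum at the reactant end of the path.

How far has the bond change come at that point? Judged by how far the bond change has come at the transition state, 31% (under 40% early, over 60% late), the transition state is early; the per cent of the stretch says where it lies on the way, which is another measure.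

And C1-O3 on its own: where does it reach the midpoint of its change? C1-O3 reaches half of its change at 61% of the stretch of the path in which the bonds change.

Now I return to O3, the atom that C1 must bind. At 96% of the stretch of the path in which the bonds change, the electronic energy at B3LYP-D3(BJ)/def2-SVP in the gas phase is 5.8 kcal/mol below the minimum at the reactant end of the path, with C1-O3 at 1.53 Å (bond order 0.84). The path goes on beyond the point at 96% of that stretch: the energy there is still 2.9 kcal/mol above the minimum at the product end of the path. The step as a whole has a reaction energy of -8.7 kcal/mol at B3LYP-D3(BJ)/def2-SVP in the gas phase, in electronic energy, between the minima at the two ends of the path.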